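What is "the barrier" of this step, when I keep seeing several different numbers for one and the same saddle point?

Let us start with the drawing, before any energy. In `CC(=O)[C:3]#[N+:6][O-:7]` an acetyl group sits on C3. C3 is triply bonded to N6, which carries the positive charge, and N6 is bonded to O7, which carries the negative one. In `COC[C:2]#[N:1]` a methoxymethyl group sits on C2, and C2 is triply bonded to N1. The whole change as drawn is `CC(=O)[C:3]#[N+:6][O-:7].COC[C:2]#[N:1]>>COC[c:2]1[o:7][n:6][c:3](C(C)=O)[n:1]1`. Two new bonds form, C3-N1 and O7-C2. The product has a five-membered ring that bears both groups. The step drawn here, read from left to right, is a 1,3-dipolar cycloaddition of a nitrile oxide to a nitrile.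

Now your question can be put properly. How high is the saddle point? Does that height move when we change the kind of energy? Does it move when we change the level of theory on the same geometries?

We need a starting convention: unless something else is named, an energy here is an electronic energy at ωB97M-V/def2-TZVP on geometries from B3LYP-D3(BJ)/def2-SVP in the gas phase, and a barrier is counted from the separated molecules. On that convention the calculation places the step at a barrier in electronic energy above the separated molecules at ωB97M-V/def2-TZVP//B3LYP-D3(BJ)/def2-SVP in the gas phase that comes to 10.7 kcal/mol.

Now walk through the kinds of energy one at a time. The first stop brings in the zero-point energy, and there the step has a barrier in electronic energy with zero-point energy above the separated molecules at ωB97M-V/def2-TZVP//B3LYP-D3(BJ)/def2-SVP in the gas phase that comes to 11.4 kcal/mol. Going from electronic energy to electronic energy with zero-point energy at B3LYP-D3(BJ)/def2-SVP in the gas phase moves the barrier, counted from the separated molecules, by 0.7 kcal/mol, which counts as about the same.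

The enthalpy of activation is the enthalpy of the transition state minus the enthalpy of the reactants. For this step the enthalpy gives a barrier in enthalpy above the separated molecules at ωB97M-V/def2-TZVP//B3LYP-D3(BJ)/def2-SVP in the gas phase that comes to 10.9 kcal/mol. Going from electronic energy to enthalpy at B3LYP-D3(BJ)/def2-SVP in the gas phase moves the barrier, counted from the separated molecules, by 0.2 kcal/mol, which counts as about the same.

Free energy is the next stop, and here we find a barrier in free energy (harmonic, 1 atm) above the separated molecules at ωB97M-V/def2-TZVP//B3LYP-D3(BJ)/def2-SVP in the gas phase that comes to 24.1 kcal/mol. Going from electronic energy to free energy (harmonic, 1 atm) at B3LYP-D3(BJ)/def2-SVP in the gas phase raises the barrier, counted from the separated molecules, by 13.4 kcal/mol. Now look at the treatment of the low modes, which brings us to a barrier in free energy (low modes after Grimme, 1 atm) above the separated molecules at ωB97M-V/def2-TZVP//B3LYP-D3(BJ)/def2-SVP in the gas phase that comes to 24.7 kcal/mol. Going from electronic energy to free energy (low modes after Grimme, 1 atm) at B3LYP-D3(BJ)/def2-SVP in the gas phase raises the barrier, counted from the separated molecules, by 14.0 kcal/mol.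

The standard state comes next, first with the harmonic modes, where the step has a barrier in free energy (harmonic, 1 M) above the separated molecules at ωB97M-V/def2-TZVP//B3LYP-D3(BJ)/def2-SVP in the gas phase that comes to 22.2 kcal/mol. Going from electronic energy to free energy (harmonic, 1 M) at B3LYP-D3(BJ)/def2-SVP in the gas phase raises the barrier, counted from the separated molecules, by 11.5 kcal/mol. With the low-mode treatment as well, the calculation arrives at a barrier in free energy (low modes after Grimme, 1 M) above the separated molecules at ωB97M-V/def2-TZVP//B3LYP-D3(BJ)/def2-SVP in the gas phase that comes to 22.8 kcal/mol. Going from electronic energy to free energy (low modes after Grimme, 1 M) at B3LYP-D3(BJ)/def2-SVP in the gas phase raises the barrier, counted from the separated molecules, by 12.1 kcal/mol.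

So much for the kind of energy. Now hold the structures still and change only the method. With the saddle point and the minima on both sides kept as optimised at B3LYP-D3(BJ)/def2-SVP, the barrier in electronic energy above the separated molecules in the gas phase comes to 7.0 kcal/mol at B3LYP-D3(BJ)/def2-SVP, 10.6 kcal/mol at B3LYP/6-31G(d), 5.7 kcal/mol at B3LYP-D3(BJ)/6-31G(d), 7.1 kcal/mol at PBE0-D3(BJ)/def2-SVP and 10.7 kcal/mol at ωB97M-V/def2-TZVP.

How does each of the others stand against the level of the geometries? Going through them in turn, set against B3LYP-D3(BJ)/def2-SVP, B3LYP/6-31G(d)//B3LYP-D3(BJ)/def2-SVP raises the barrier, counted from the separated molecules, by 3.6 kcal/mol, both in electronic energy in the gas phase. Next, set against B3LYP-D3(BJ)/def2-SVP, B3LYP-D3(BJ)/6-31G(d)//B3LYP-D3(BJ)/def2-SVP lowers the barrier, counted from the separated molecules, by 1.3 kcal/mol, both in electronic energy in the gas phase. Finally, set against B3LYP-D3(BJ)/def2-SVP, PBE0-D3(BJ)/def2-SVP//B3LYP-D3(BJ)/def2-SVP moves the barrier, counted from the separated molecules, by 0.1 kcal/mol, which counts as about the same, both in electronic energy in the gas phase.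

One question remains: where does the step lead? The path has a reaction energy in electronic energy between the minima at the two ends of the path at B3LYP-D3(BJ)/def2-SVP in the gas phase that comes to -44.3 kcal/mol. The step has a reaction energy in electronic energy between the minima at the two ends of the path at ωB97M-V/def2-TZVP//B3LYP-D3(BJ)/def2-SVP in the gas phase that comes to -50.5 kcal/mol.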